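`CC[S+:5]([CH2:4][CH3:8])[CH-:9]CC(C)C`

The one change: the group on C9, isobutyl in `CC[S+:5]([CH-:9]CC(C)C)[CH2:4][CH3:8]` and tert-butyl in `CC[S+:5]([CH-:9]C(C)(C)C)[CH2:4][CH3:8]`. In the isobutyl group the carbon attached to C9 is a methylene, with the branch point on the next carbon out. In the tert-butyl group the carbon attached to C9 carries three methyl groups. The rest is identical: S5 has the formal plus and two ethyl groups, and C9 has the formal minus.

The step as drawn for the isobutyl member: `CC[S+:5]([CH2:4][CH3:8])[CH-:9]CC(C)C>>[CH2:8]=[CH2:4].CC[S:5][CH2:9]CC(C)C`. Same drawing for the tert-butyl member, with the group swapped. Reading the labels, H8 sits on C8, the methyl end of one ethyl group, and moves over to C9. H8-C9 forms, H8-C8 breaks and C4-S5 breaks. Ethene leaves. The varied group therefore sits directly on an atom that gains a bond.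

Open questions for later me. How high is the barrier with each group? Does any of the three bonds shift with the group: the one forming at C9, the one breaking at C8, or C4-S5 further off? Does the end of the step shift as well?

Energies now. Energies are given in electronic energy at ωB97M-V/def2-TZVP//B3LYP-D3(BJ)/def2-SVP in the gas phase and a barrier is counted from the reactant at its lowest located minimum, unless something else is named. In the calculation, going from the isobutyl member to the tert-butyl member lowers the barrier in electronic energy above the reactant at its lowest located minimum at ωB97M-V/def2-TZVP//B3LYP-D3(BJ)/def2-SVP in the gas phase by 3.2 kcal/mol, from 20.3 kcal/mol to 17.1 kcal/mol.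

On to the transition state of each member, one bond at a time. Bond orders are Wiberg bond orders in the IAO basis and charges are IAO charges, at B3LYP-D3(BJ)/def2-SVP. The group sits on C9. The next bond to ask about is H8-C9, then H8-C8. The two members are about the same in the share of its change in bond order that H8-C9 has made, the share of its change in bond order that H8-C8 has made, the charge on H8, the charge on C8, the charge on C4, the charge on S5 and the charge on C9, all at the transition state. Around H8 itself, H8-C8 and H8-C9 are about equally far along at the transition state of the isobutyl member, and at the transition state of the tert-butyl member, H8-C8 and H8-C9 are about equally far along.

That leaves C4-S5. S5 is bonded to C9, and C4-S5 is the one bond of the three with S5 in it. How far has it come? The share of its change in bond order that C4-S5 has made at the transition state of the isobutyl member, 51%, is larger than that at the transition state of the tert-butyl member, 45%.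

Within one member, how do the three bonds line up? At the transition state of the isobutyl member, H8-C9 is less advanced than C4-S5, and at the transition state of the isobutyl member, H8-C8 is less advanced than C4-S5. For the other group, C4-S5 is further along than H8-C9 at the transition state of the tert-butyl member, and at the transition state of the tert-butyl member, C4-S5 is further along than H8-C8.

Where on the path does the saddle point sit? The transition state is early in both members.

And where does the step end? Both members shed ethene and leave a neutral sulfide, with the varied group still on C9, now a methylene. For the whole step, the reaction energy in electronic energy between the separate, relaxed molecules of the two sides at ωB97M-V/def2-TZVP//B3LYP-D3(BJ)/def2-SVP in the gas phase for the isobutyl member, -25.9 kcal/mol, is higher than that for the tert-butyl member, -28.5 kcal/mol.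

As a second reading of the barriers, the barrier in electronic energy above the reactant at its lowest located minimum at B3LYP-D3(BJ)/def2-SVP in the gas phase for the tert-butyl member, 8.9 kcal/mol, is lower than that for the isobutyl member, 10.9 kcal/mol.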